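In `Cc1cccc([C:1]#[N+:5][S-:4])c1.CS[C:2]#[CH:6]>>CS[c:2]1[s:4][n:5][c:1](-c2cccc(C)c2)[cH:6]1`, two bonds have to be made, C1-C6 and S4-C2, and none has to be broken outright; the order of C1-N5 and of C6-C2 goes down. One reactant, `Cc1cccc([C:1]#[N+:5][S-:4])c1`, is a nitrile sulfide. Its chain runs from C1 through N5 to S4: C1 carries an aryl ring with a methyl group meta to it, a triple bond joins C1 to N5, N5 bears a formal positive charge, and S4 bears a formal negative charge. The other reactant, `[CH:6]#[C:2]SC`, is a terminal alkyne. Its triple bond joins C6, which carries the hydrogen, to C2, which carries the methylthio group. The atoms that take new bonds are thus the two ends of the chain and the two alkyne carbons. Two pairings of these ends exist, and the drawn product has C1 joined to C6 and S4 joined to C2. Those two links close a five-membered ring, which runs C1, N5, S4, C2, C6 and back to C1. The product, `CS[c:2]1[cH:6][c:1](-c2cccc(C)c2)[n:5][s:4]1`, is an isothiazole: S4 and N5 are neighbours in the ring, the methylthio group stands on C2 next to S4, the hydrogen stays on C6, and the aryl ring stands on C1 next to N5. In a Kekulé drawing of this ring, C1-N5 drops to a double bond and C6-C2 drops to a double bond. The formal charges on N5 and S4 have disappeared, and the product is neutral as drawn. The sulfur of the methylthio group and the aryl ring neither gain nor lose a bond in the drawn change. How high is the barrier on the way to these two new bonds? Energies are electronic, at B3LYP-D3(BJ)/def2-SVP; the barrier is counted from the complex of the two partners; each number in a solvent rests on single points at the gas-phase geometries and is set against the gas phase; 0.5 kcal/mol or less counts as about the same. The calculation finds a barrier of 11.6 kcal/mol in the gas phase for this step. Acetonitrile raises the barrier by 2.1 kcal/mol in the conductor-like model and raises it by 1.6 kcal/mol in SMD. Toluene raises the barrier by 1.0 kcal/mol in the conductor-like model and raises it by 0.7 kcal/mol in SMD. In the conductor-like model the barrier comes out 1.1 kcal/mol higher in acetonitrile than in toluene. The charges are IAO charges. The labelled atoms are the nitrile carbon C1, its nitrogen N5, the terminal sulfur S4 and the alkyne carbons C6 and C2; at them C1-C6 and S4-C2 form, and the order of C1-N5 and C6-C2 goes down. At the transition state the labelled atoms bear about as much charge, signs aside, as at the reactant end of the path. In every 100 steps computed alike whose labelled atoms bear about as much charge, signs aside, at the transition state, acetonitrile in the conductor-like model lowers the barrier in 48, raises it in 17 and leaves it about the same in 35: this step belongs to the 17 with the higher barrier; in SMD acetonitrile raises this step's barrier.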